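Right, what do I have here? The step as drawn is `C[C:4]#[N+:7][S-:9].C[C:5](C)=[N:2]CC#N>>C[C:4]1=[N:7][S:9][N:2](CC#N)[C:5]1(C)C`. I start on the left. C4 carries a methyl group and a triple bond to N7. N7 carries S9, and the formal charges sit on these two: positive on N7, negative on S9. In the partner, C5 carries two methyl groups and a double bond to N2. N2 carries a methylene that bears the cyano group, and that cyano group stays as drawn on both sides.

Now the right side. Two bonds form: C4-C5 and S9-N2. C5-N2 drops to a single bond. C4-N7 is drawn double in the product. The product has a five-membered ring and no formal charges. Its ring runs C4, N7, S9, N2, C5.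

As drawn, from left to right, this step is a 1,3-dipolar cycloaddition of a nitrile sulfide to an imine. This way round is computed here as a rival to the other one; whether partners of these two kinds take it in an experiment is not said here.

I have three questions. How high is the saddle point between these two ends? What becomes of that height when I change the level alone? Where does the path end?

I fix my terms before I quote anything. Unless something else is named, an energy here is an electronic energy at ωB97M-V/def2-TZVP on geometries from B3LYP-D3(BJ)/def2-SVP in the gas phase, and a barrier is counted from the separated molecules. On those terms, the calculation finds a barrier in electronic energy above the separated molecules at ωB97M-V/def2-TZVP//B3LYP-D3(BJ)/def2-SVP in the gas phase that comes to 18.4 kcal/mol.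

That is one number for one saddle point. Now I keep the geometries and change the level. The barrier in electronic energy above the separated molecules in the gas phase, always with the saddle point and the minima on both sides as optimised at B3LYP-D3(BJ)/def2-SVP, comes to 12.0 kcal/mol at B3LYP-D3(BJ)/def2-SVP, 24.9 kcal/mol at B3LYP/6-31G(d), 14.8 kcal/mol at PBE0-D3(BJ)/def2-TZVP, 21.1 kcal/mol at ωB97X-D/def2-TZVP and 18.4 kcal/mol at ωB97M-V/def2-TZVP.

Next I hold each level against the one that made the geometries, one at a time. In electronic energy in the gas phase, the change from B3LYP-D3(BJ)/def2-SVP to PBE0-D3(BJ)/def2-TZVP//B3LYP-D3(BJ)/def2-SVP raises the barrier, counted from the separated molecules, by 2.8 kcal/mol. I turn to the next one. In electronic energy in the gas phase, the change from B3LYP-D3(BJ)/def2-SVP to ωB97X-D/def2-TZVP//B3LYP-D3(BJ)/def2-SVP raises the barrier, counted from the separated molecules, by 9.1 kcal/mol. I take the last one. In electronic energy in the gas phase, the change from B3LYP-D3(BJ)/def2-SVP to B3LYP/6-31G(d)//B3LYP-D3(BJ)/def2-SVP raises the barrier, counted from the separated molecules, by 12.9 kcal/mol.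

That leaves the third question, where the step leads. I find a reaction energy in electronic energy between the minima at the two ends of the path at B3LYP-D3(BJ)/def2-SVP in the gas phase that comes to -16.3 kcal/mol. I also find a reaction energy in electronic energy between the minima at the two ends of the path at ωB97M-V/def2-TZVP//B3LYP-D3(BJ)/def2-SVP in the gas phase that comes to -26.1 kcal/mol.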